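For the step below, what gap separates its barriers from two kinds of calculation, where does it stand among its like, and what is to be allowed for on a next step of its class? On the left of `[O:7]=[CH2:6].N[NH:2][CH2:8][CH3:1]>>[OH:7][CH2:6][CH3:1].N[N:2]=[CH2:8]` stand formaldehyde, whose carbonyl carbon C6 bears two hydrogens and a double bond to O7, and ethylhydrazine, whose methylene carbon C8 bears a methyl group, C1, and the nitrogen N2, which in turn holds H2 and an amino group. The class of this step gathers steps that start from two molecules, drawn from a public data set and recomputed alike, in each of which, as here, a carbon-carbon bond forms, a hydrogen-oxygen bond forms, a carbon-carbon bond breaks, a hydrogen-nitrogen bond breaks, a carbon-nitrogen single bond becomes a double bond and a carbon-oxygen double bond becomes a single bond. The class takes in which changing bonds share an atom and leaves out all else in a structure; in size the members go up to 10 non-hydrogen atoms. The reacting atoms are C6 and O7 of the carbonyl group and C1, C8, N2 and H2 of the hydrazine. C1 is a methyl carbon with three hydrogens, and C8 carries two hydrogens. C6-C1 forms and C1-C8 breaks: in ethanol, `[CH3:1][CH2:6][OH:7]`, C6 now bears the methyl group. O7-H2 forms and H2-N2 breaks: O7 now bears the former H2 as its hydroxyl hydrogen, and C6-O7 drops to a single bond. C8-N2 rises to a double bond, which gives the hydrazone `[CH2:8]=[N:2]N`, with C8 a methylene end and N2 bearing the amino group. The ring of the reacting atoms at the saddle point has six atoms: C6, O7, H2, N2, C8 and C1. On geometries from B3LYP-D3(BJ)/def2-SVP throughout: electronic energies in the gas phase, with barriers from the separated molecules. 61.6 kcal/mol at B3LYP/def2-SVP, 56.9 kcal/mol at B3LYP-D3(BJ)/def2-SVP: this step's barrier moves by -4.7 kcal/mol between the two. For that change the class's median is -7.1 kcal/mol over 98 steps computed alike; eight of ten lie between -8.4 kcal/mol and -5.4 kcal/mol; this step lies over the upper end of that span. The barrier at B3LYP/def2-SVP with the class's median added came within 1.7 kcal/mol of the barrier at B3LYP-D3(BJ)/def2-SVP in eight of ten or more of these steps: allow for as much on a next step of the class. 4.7 kcal/mol is this step's miss with nothing added, 2.4 kcal/mol its miss with the median added (61.6 kcal/mol gives 54.5 kcal/mol, against 56.9 kcal/mol at B3LYP-D3(BJ)/def2-SVP); the second is outside the allowance. This step belongs to the 98 steps counted.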